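Look at what sits on the reacting atoms in `CC(=O)[N-:4][N+:9](C)=[CH2:5].COC[C:2]#[CH:8]>>COC[C:2]1=[CH:8][CH2:5][N:9](C)[N:4]1C(C)=O`: N4 carries an acetyl group, N9 carries a methyl group and C5 is a methylene end, while C2 carries a methoxymethyl group and C8 carries one hydrogen. As drawn, from left to right, this step is a 1,3-dipolar cycloaddition of an azomethine imine to an alkyne.

What are the two molecules on the left? One partner, `[CH2:5]=[N+:9](C)[N-:4]C(C)=O`, has a formal negative charge on N4, a formal positive charge on N9, and a double bond from N9 to C5. The other, `[CH:8]#[C:2]COC`, is a terminal alkyne with a triple bond between C2 and C8 and an ether oxygen one carbon away from C2. And on the right? You have a single neutral product, `COC[C:2]1=[CH:8][CH2:5][N:9](C)[N:4]1C(C)=O`, with one five-membered ring. Which bonds are new? The bond C5-C8 joins the methylene end of one partner to the hydrogen-bearing alkyne carbon of the other, and the bond N4-C2 joins the acetyl-bearing nitrogen to the carbon with the methoxymethyl group. Which bonds are gone? No bonded pair of atoms comes apart. C5-N9 drops to a single bond, and C8-C2 is a double bond in the product.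

Only the level of the energy changes: the geometries are those of B3LYP-D3(BJ)/def2-SVP; the energies are electronic, in the gas phase; reaction energies are differences between the separate, relaxed molecules of the two sides. This step's reaction energy reads -59.4 kcal/mol at B3LYP/def2-SVP and -66.9 kcal/mol at B3LYP-D3(BJ)/def2-SVP: a shift of -7.5 kcal/mol. Over 137 counted steps of this class, shifts run from -9.4 kcal/mol to -6.8 kcal/mol in eight cases of ten, with a median of -7.9 kcal/mol; among those counted, this step lies inside that span. For a further step in this class, the class's rule gives its reaction energy at B3LYP-D3(BJ)/def2-SVP as the one at B3LYP/def2-SVP less 7.9 kcal/mol, usually to within 1.5 kcal/mol (how far the span above reaches from its median); what the margin covers is the shift's spread among the counted steps, not the error of either level. Worked on this step, -59.4 kcal/mol less 7.9 kcal/mol makes -67.3 kcal/mol, against -66.9 kcal/mol at B3LYP-D3(BJ)/def2-SVP, a gap of 0.4 kcal/mol, inside the margin.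

How often such an estimate holds was counted on some computed cases of the class; for further cases it may hold less often.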